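The groups at the reacting atoms can be read directly from the reaction as drawn: `C[C:1](=[O:8])[C:7](c1ccncc1)=[C:9]=[O:2].C[C:3]#[CH:10]>>C[c:1]1[o:8][c:3](C)[cH:10][c:9](=[O:2])[c:7]1-c1ccncc1`. One partner is `C[C:1](=[O:8])[C:7](=[C:9]=[O:2])c1ccncc1`. Its C1 carries a methyl group and a doubly bonded oxygen, O8; C1, that methyl group and O8 make up an acetyl group. C1 is joined to C7, and C7 carries a pyridine ring, attached through the ring carbon opposite the nitrogen. C7 is doubly bonded to C9, and C9 is doubly bonded to O2: this is the ketene unit. The other partner is propyne, `[CH:10]#[C:3]C`. Its C3 carries a methyl group, and C10, the terminal carbon of the triple bond, carries a hydrogen. The product is `Cc1cc(=O)c(-c2ccncc2)c(C)o1`, whose new six-membered ring holds five carbons and one oxygen. As drawn, from left to right, this step is a [4+2] cycloaddition of an alpha-oxoketene with an alkyne to a 4H-pyran-4-one.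

Two bonds form, both between the partners. O8-C3 is a new bond that joins the acetyl oxygen to the alkyne carbon bearing the methyl group. C9-C10 is a new bond that joins the central ketene carbon to the alkyne carbon bearing the hydrogen. No bond breaks as drawn. The atoms O8, C1, C7 and C9 are the four-atom unit of the ketene partner, and C3 and C10 are the two-atom unit of the alkyne. Going round the product ring, the atoms run O8, C1, C7, C9, C10, C3 and back to O8. The other changes are changes of bond order. With the product written in localised bonds, O8-C1 drops to a single bond. C1-C7 rises to a double bond. C7-C9 drops to a single bond. C3-C10, a triple bond in propyne, is a double bond in the ring. In the product, the methyl groups on C1 and C3 stand on the two ring carbons joined to O8. The pyridine ring on C7 stands between C1 and C9, C9 bears O2 outside the ring, and C10 keeps its hydrogen.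

A bond's progress is the share made of its change in Wiberg bond order from end to end of the path; the energies, electronic, in the gas phase, at B3LYP-D3(BJ)/def2-SVP, count from the complex of the two partners. 19.4 kcal/mol is the barrier, -59.9 kcal/mol the reaction energy. The saddle point in numbers: O8-C3 2.38 Å (bond order 0.09) and C9-C10 1.96 Å (bond order 0.40). There the two forming bonds have come 23% of their way on the mean; in its class, 102 steps computed alike, the median is 24% and eight of ten lie between 15% and 27%: this step lies inside that span. Up to a reaction energy of -58.8 kcal/mol, their median, these steps make up the more downhill half, with saddle points at a median of 21%; the other half at 26%: in this class the bonds have come less far at the saddle points of the more downhill steps; this step is of the more downhill half. Three classes computed alike, in the order of their median reaction energies, each with that median and with the median of how far the bonds have come at its saddle points: this step's class, 102 steps: -58.8 kcal/mol, 24%; a [3,3]-sigmatropic rearrangement of an allylic imidate to an amide (the Overman type), 90 steps: -19.1 kcal/mol, 45%; a [1,5]-sigmatropic hydrogen shift, 528 steps: -3.2 kcal/mol, 49%. Over the steps of this step's class the bond in O8-C3's place is the further along at the saddle point in 0 of every 100, the one in C9-C10's place in 81; in 19 the two are level or no call can be made; in this step C9-C10 is the further along. In this step's class the bonds have come within 9 points of the class's median in eight of ten or more of the steps: so much to allow for on a next step of the class; less far the more downhill that next step is.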